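Which ring of atoms closes in `C[C:7]#[N+:2][O-:6].C/[CH:9]=[N:4]/c1ccc(Cl)cc1>>C[C:7]1=[N:2][O:6][C@H:9](C)[N:4]1c1ccc(Cl)cc1`?

The ring in which the bonds change has five atoms: C7, N2, O6, C9 and N4. As drawn, from left to right, this step is a 1,3-dipolar cycloaddition of a nitrile oxide to an imine.

The left-hand molecule, `C[C:7]#[N+:2][O-:6]`, is acetonitrile oxide. Its drawing has a triple bond C7-N2, a formal positive charge on N2 and a formal negative charge on O6, and a methyl group sits on C7. The second molecule, `C/[CH:9]=[N:4]/c1ccc(Cl)cc1`, is the imine of acetaldehyde and para-chloroaniline, drawn as the E isomer about its double bond N4-C9. C9 bears a methyl group and a hydrogen, and N4 bears a phenyl ring with chlorine para to the nitrogen.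

The right-hand side is one molecule, `C[C:7]1=[N:2][O:6][C@H:9](C)[N:4]1c1ccc(Cl)cc1`, whose ring holds one oxygen, two nitrogens and two carbons and which carries no formal charges. Two bonds are new on this side: C7-N4 forms between the nitrile oxide carbon and the imine nitrogen, and O6-C9 forms between the oxygen and the imine carbon. No bond breaks outright. C7-N2 drops to a double bond, and N4-C9 drops to a single bond. C9 is a stereocentre in the product, drawn as one enantiomer.

In this class two molecules become one; energies, geometries and harmonic frequencies alike come from B3LYP-D3(BJ)/def2-SVP, gas phase; both reaction energies are differences between the separate, relaxed molecules of the two sides, product side less reactant side; free energies are for ideal gases at 298.15 K, each species at 1 atm. This step has an electronic reaction energy of -39.2 kcal/mol; in free energy it stands at -22.0 kcal/mol: a correction of +17.2 kcal/mol. By itself the entropy term is +14.3 kcal/mol: of two molecules' translation and rotation only one molecule's is left in the product; the remaining +2.9 kcal/mol of the correction comes from zero-point energy and thermal enthalpy. Across all classes, over 22,021 computed steps in which two molecules become one (none larger than 28 non-hydrogen atoms), the corrections centre on a median of +18.1 kcal/mol, with four in five between +16.1 kcal/mol and +19.7 kcal/mol; for a step whose class is not counted, that gives: electronic reaction energy plus 18.1 kcal/mol, margin 2.0 kcal/mol. The margin is too narrow for some kinds of joining, though, whose correction is only about 15 kcal/mol. Among 74 counted steps of this class the median correction is +17.5 kcal/mol; +16.3 kcal/mol to +18.8 kcal/mol holds four in five; this step lies inside that range. The reaction energy in free energy of a further step of this class is estimated by its electronic reaction energy plus 17.5 kcal/mol, the margin being 1.3 kcal/mol, as far as that range reaches from the median; the margins told here describe the correction's spread, not the reaction energy's accuracy. For this step the coarser estimate is -21.1 kcal/mol, the computed value -22.0 kcal/mol: 0.9 kcal/mol away, inside the coarser rule's margin of 2.0 kcal/mol. The class's rule yields -39.2 kcal/mol plus 17.5 kcal/mol, that is -21.7 kcal/mol, and leaves 0.3 kcal/mol to the computed -22.0 kcal/mol: inside the class's margin of 1.3 kcal/mol; here the class's rule comes nearer.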